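The bonds at stake, by the atom labels of `CC(=O)C(C)(C)[c:5]1[n:6][s:7][c:1](=O)[o:3]1>>CC(=O)C(C)(C)[C:5]#[N+:6][S-:7].O=[C:1]=[O:3]`, are C5-O3 and S7-C1, both of which break. As drawn, from left to right, this step is a loss of carbon dioxide from a 1,3,4-oxathiazol-2-one to a nitrile sulfide. The reactant, `CC(=O)C(C)(C)[c:5]1[n:6][s:7][c:1](=O)[o:3]1`, is a five-membered ring of C5, N6, S7, C1 and O3. C5 lies between N6 and O3, and C1 lies between S7 and O3. C1 also carries a carbonyl oxygen outside the ring. The substituent on C5 is a carbon bearing two methyl groups and an acetyl group. On the product side stand two separate molecules. One is the nitrile sulfide `CC(=O)C(C)(C)[C:5]#[N+:6][S-:7]`, an open chain of C5, N6 and S7, with a positive formal charge on N6 and a negative formal charge on S7. The other is carbon dioxide, `O=[C:1]=[O:3]`, made up of C1, O3 and the carbonyl oxygen of the ring. With C5-O3 gone, O3 has parted from C5, and with S7-C1 gone, C1 has parted from S7. No pair of atoms is bonded on the product side that is unbonded in the ring. C1-O3 rises to a double bond, and C5-N6 is drawn as a triple bond in the nitrile sulfide. Each reaction energy is taken between the separate, relaxed molecules of the two sides; both levels are run on one set of geometries, from B3LYP-D3(BJ)/def2-SVP; the energies are electronic, in the gas phase. This step's reaction energy reads 16.4 kcal/mol at B3LYP-D3(BJ)/def2-SVP and 12.6 kcal/mol at B3LYP-D3(BJ)/def2-TZVP: a shift of -3.8 kcal/mol. In this class, with 261 steps counted, the shift has a median of -2.9 kcal/mol, eight of ten from -3.2 kcal/mol to -2.2 kcal/mol; this step is among those counted and lies under that span. For a further step in this class, the reaction energy at B3LYP-D3(BJ)/def2-TZVP is estimated as the one at B3LYP-D3(BJ)/def2-SVP less 2.9 kcal/mol, give or take 0.7 kcal/mol, as far as that span reaches from the median; such a margin covers the move from one level to the other and says nothing of the error left at the second. For this step the rule yields 16.4 kcal/mol less 2.9 kcal/mol, that is 13.5 kcal/mol; the value computed at B3LYP-D3(BJ)/def2-TZVP is 12.6 kcal/mol; the difference, 0.9 kcal/mol, is outside the margin.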